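Of the bonds to be made and broken, `CC(C)C/[C:8](=[N:4]\C)[N:6]=[N+:3]=[N-:9]>>CC(C)C[c:8]1[n:4](C)[n:9][n:3][n:6]1` has one: N4-N9 forms, and no pair of bonded atoms comes apart. As drawn, from left to right, this step is an azide-tetrazole ring closure. Each side is a single molecule, and the two molecules are isomers. On the left stands an open-chain imidoyl azide. C8 bears an isobutyl group and N4 bears a methyl group; as drawn, these two groups stand on the same side of the N4-C8 double bond, and the azide chain stands opposite the methyl group. That chain is attached to C8 through N6 and runs on through N3 to the terminal atom N9, with a positive formal charge on N3 and a negative formal charge on N9. On the right stands a tetrazole, a five-membered ring of one carbon and four nitrogen atoms, drawn with no formal charge on any atom. The new N4-N9 bond joins the imine nitrogen to the terminal nitrogen of the azide chain, and this closes the ring. Written with alternating single and double bonds, the ring shows two further changes at C8. C8-N6, a single bond on the left, rises to a double bond. N4-C8 drops to a single bond, and so, away from C8, does N3-N6. Throughout this class one molecule becomes another; for both reaction energies the reactant side's energy is taken off the product side's: a difference between the reactant and the product, each at its lowest located minimum; a single level serves throughout, B3LYP-D3(BJ)/def2-SVP in the gas phase, for geometries and harmonic frequencies too; free energies are for ideal gases at 298.15 K, each species at 1 atm. For this step the calculation gives a reaction energy of -16.6 kcal/mol in electronic energy and of -14.1 kcal/mol in free energy: its correction is +2.5 kcal/mol. The entropy term alone comes to +1.6 kcal/mol: as many molecules leave as entered, and what changes is mostly vibration; the remaining +0.9 kcal/mol of the correction comes from zero-point energy and thermal enthalpy. For the 14,077 computed steps of whatever class in which one molecule becomes another, the largest with 26 non-hydrogen atoms, around a median of 0.0 kcal/mol, four in five of the corrections lie from -1.7 kcal/mol to +2.8 kcal/mol; a step of an unknown class can go by its electronic reaction energy alone, give or take 2.8 kcal/mol. Set apart as this class, 401 counted steps show a median correction of +2.2 kcal/mol, with +1.9 kcal/mol to +2.7 kcal/mol for four in five; this step's own correction lies inside that range. Knowing the class sharpens the estimate: add 2.2 kcal/mol to the electronic reaction energy of a further step to reach the one in free energy, margin 0.5 kcal/mol (how far that range reaches from its median); neither margin says how accurate a reaction energy is at this level: each measures the spread of the correction. Here the rule by the count of molecules leaves -16.6 kcal/mol as it stands, and the calculation gives -14.1 kcal/mol: a gap of 2.5 kcal/mol, inside that rule's margin of 2.8 kcal/mol. With the class known, -16.6 kcal/mol plus 2.2 kcal/mol comes to -14.4 kcal/mol, which leaves 0.3 kcal/mol to the computed -14.1 kcal/mol, inside the class's margin of 0.5 kcal/mol; the nearer estimate is the class's.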